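`FC(F)(F)O/[CH:1]=[CH:6]/[CH:2]=[CH:9]/COC[CH:4]=[CH2:8]`

The chain as drawn has a substituent at one end of its conjugated part and a tether at the other. C1 bears the trifluoromethoxy group and is double-bonded to C6. C6 is joined to C2, and C2 is double-bonded to C9. C9 carries a methylene group, and from there an ether oxygen and a second methylene group lead to C4, whose double bond to C8 closes the chain at a methylene end. The step as drawn is `FC(F)(F)O/[CH:1]=[CH:6]/[CH:2]=[CH:9]/COC[CH:4]=[CH2:8]>>FC(F)(F)O[C@@H:1]1[CH2:8][C@H:4]2COC[C@@H:9]2[CH:2]=[CH:6]1`.

As drawn, from left to right, this step is an intramolecular Diels-Alder reaction.

Two bonds form, C9-C4 and C1-C8. C6-C1, C9-C2 and C4-C8 each drop to a single bond, and C2-C6 rises to a double bond. The product holds a six-membered ring of carbon atoms fused to a five-membered ring that contains the ether oxygen. At the transition state the ring fusion is trans.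

The forecaster reasoned that the trifluoromethyl group would weaken the donation from the oxygen on C1. With a plain vinyl group as partner, the addition was expected to be essentially nonpolar. The forecaster argued that the short tether would do little for the electronic energy. It expected the tether to stretch across the forming ring in the trans arrangement, and it judged that the electronic barrier should sit above that of a relaxed bimolecular addition. For the overall energy, it reasoned that turning two pi bonds into two sigma bonds would be strongly downhill. It expected the fused rings to give some of that back, and it thought a trans junction would give back more than a cis one.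

For the energies that follow, the level is ωB97M-V/def2-TZVP//B3LYP-D3(BJ)/def2-SVP in the gas phase, the energies are given in electronic energy and a barrier is counted from the minimum at the reactant end of the path, unless something else is named. The calculation finds a barrier that comes to 21.7 kcal/mol in electronic energy above the minimum at the reactant end of the path at ωB97M-V/def2-TZVP//B3LYP-D3(BJ)/def2-SVP in the gas phase. The blind forecast of 26.0 kcal/mol for the barrier in electronic energy above the minimum at the reactant end of the path at ωB97M-V/def2-TZVP//B3LYP-D3(BJ)/def2-SVP in the gas phase turned out 4.3 kcal/mol too high.

That number is one reading of the saddle point among several. Zero-point energy is the vibrational energy that each structure retains in its lowest vibrational state. With this term included, the saddle point stands at a barrier that comes to 22.5 kcal/mol in electronic energy with zero-point energy above the minimum at the reactant end of the path at ωB97M-V/def2-TZVP//B3LYP-D3(BJ)/def2-SVP in the gas phase. Enthalpy brings a barrier that comes to 21.1 kcal/mol in enthalpy above the minimum at the reactant end of the path at ωB97M-V/def2-TZVP//B3LYP-D3(BJ)/def2-SVP in the gas phase. Next comes a barrier that comes to 25.6 kcal/mol in free energy (harmonic, 1 atm) above the minimum at the reactant end of the path at ωB97M-V/def2-TZVP//B3LYP-D3(BJ)/def2-SVP in the gas phase. The treatment of the low modes yields a barrier that comes to 24.3 kcal/mol in free energy (low modes after Grimme, 1 atm) above the minimum at the reactant end of the path at ωB97M-V/def2-TZVP//B3LYP-D3(BJ)/def2-SVP in the gas phase. The standard state is the remaining choice, and with it comes a barrier that comes to 24.3 kcal/mol in free energy (low modes after Grimme, 1 M) above the minimum at the reactant end of the path at ωB97M-V/def2-TZVP//B3LYP-D3(BJ)/def2-SVP in the gas phase.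

The structures can also stay fixed while the method varies. Level after level on the same structures (the saddle point and the minima on both sides, from B3LYP-D3(BJ)/def2-SVP), the barrier in electronic energy above the minimum at the reactant end of the path in the gas phase reads 17.1 kcal/mol at B3LYP-D3(BJ)/def2-SVP, 17.0 kcal/mol at B3LYP-D3(BJ)/6-31G(d), 21.0 kcal/mol at M06-2X/def2-TZVP, 23.0 kcal/mol at ωB97X-D/def2-TZVP and 21.7 kcal/mol at ωB97M-V/def2-TZVP.

Solvent models complete the comparison. For one solvent, at B3LYP-D3(BJ)/def2-SVP, in electronic energy, the SMD (solvation model based on density) continuum model of acetonitrile in place of the gas phase moves the barrier, counted from the minimum at the reactant end of the path, by 0.9 kcal/mol: the two values count as about the same. For a second solvent, at B3LYP-D3(BJ)/def2-SVP, in electronic energy, the SMD (solvation model based on density) continuum model of toluene in place of the gas phase moves the barrier, counted from the minimum at the reactant end of the path, by 0.4 kcal/mol: the two values count as about the same.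

The path ends at the fused product. The step has a reaction energy that comes to -42.0 kcal/mol in electronic energy between the minima at the two ends of the path at ωB97M-V/def2-TZVP//B3LYP-D3(BJ)/def2-SVP in the gas phase. The blind forecast of -33.0 kcal/mol for the reaction energy in electronic energy between the minima at the two ends of the path at ωB97M-V/def2-TZVP//B3LYP-D3(BJ)/def2-SVP in the gas phase turned out 9.0 kcal/mol too high.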